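`CO/[CH:5]=[CH:3]/[CH:4]=[CH2:9].O=C1OC[CH:2]=[CH:6]1`

Six carbon atoms make up the ring of reacting atoms at the saddle point: C9, C4, C3 and C5 of the diene `[CH2:9]=[CH:4]/[CH:3]=[CH:5]/OC`, C6 and C2 of the lactone `O=C1[CH:6]=[CH:2]CO1`. The shape of this saddle point is exo.

Which bonds have to change? C9-C2 forms and C5-C6 forms, and these two new bonds join the partners into the bicyclic product `CO[C@H:5]1[CH:3]=[CH:4][CH2:9][C@@H:2]2COC(=O)[C@@H:6]21`. C9-C4 drops to a single bond, C3-C5 drops to a single bond, and C2-C6 drops to a single bond. C4-C3 rises to a double bond. C5 bears the methoxy group, and C6 stands next to the carbonyl carbon of the lactone.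

Where do the geometries come from? The saddle point and the minima on both sides were optimised at B3LYP-D3(BJ)/def2-SVP in the gas phase. Every other level named below is a single point on those structures.

What convention do the energies keep? Throughout, unless something else is named, an energy here is an electronic energy at B3LYP-D3(BJ)/def2-SVP in the gas phase, and a barrier is counted from the separated molecules.

What does a change of level do to the height of this saddle point? Two other levels are at hand, and they are taken with the geometry's own functional ahead of the other one.

How far does the number differ when only the basis set is exchanged? Set against B3LYP-D3(BJ)/def2-SVP, B3LYP-D3(BJ)/def2-TZVP//B3LYP-D3(BJ)/def2-SVP raises the barrier, counted from the separated molecules, by 4.8 kcal/mol, both in electronic energy in the gas phase.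

How far does it differ at the remaining level? Set against B3LYP-D3(BJ)/def2-SVP, PBE0-D3(BJ)/def2-TZVP//B3LYP-D3(BJ)/def2-SVP raises the barrier, counted from the separated molecules, by 2.3 kcal/mol, both in electronic energy in the gas phase.

How high, then, is the barrier itself at each of the three levels? In the same order of levels, on the geometries optimised at B3LYP-D3(BJ)/def2-SVP, the saddle point's and those of the minima on both sides, the barrier in electronic energy above the separated molecules in the gas phase comes to 10.6 kcal/mol at B3LYP-D3(BJ)/def2-SVP, 15.4 kcal/mol at B3LYP-D3(BJ)/def2-TZVP and 12.9 kcal/mol at PBE0-D3(BJ)/def2-TZVP.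

What is the energy of the whole step? At the geometry's own level the cycloaddition has a reaction energy of -36.8 kcal/mol in electronic energy between the separate, relaxed molecules of the two sides at B3LYP-D3(BJ)/def2-SVP in the gas phase. With the other basis set the computed value is a reaction energy of -29.4 kcal/mol in electronic energy between the separate, relaxed molecules of the two sides at B3LYP-D3(BJ)/def2-TZVP//B3LYP-D3(BJ)/def2-SVP in the gas phase. The remaining level yields a reaction energy of -39.7 kcal/mol in electronic energy between the separate, relaxed molecules of the two sides at PBE0-D3(BJ)/def2-TZVP//B3LYP-D3(BJ)/def2-SVP in the gas phase.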